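The bonds to make and break can be read from the reaction itself, `F[C:8]([CH:3]=[CH2:1])=[CH2:2].c1ccc([C:5](c2ccccc2)=[S:4])cc1>>F[C:8]1=[CH:3][CH2:1][C:5](c2ccccc2)(c2ccccc2)[S:4][CH2:2]1`: C1-C5 forms, C2-S4 forms, and nothing comes apart outright. The methylene end C1 of the diene joins the thiocarbonyl carbon C5, and the other methylene end, C2, joins the sulfur S4. Within the diene, C1-C3 drops to a single bond, C8-C2 drops to a single bond, and C3-C8 rises to a double bond. The fluorine stays on C8. On the other partner, C5-S4 drops to a single bond, and C5 keeps both phenyl rings. In the product, C8, C3, C1, C5, S4 and C2 make up a six-membered ring.

The step drawn here, read from left to right, is a hetero-Diels-Alder reaction of a diene with a thiocarbonyl compound.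

As someone planning to make this ring, I have three plain questions. How high is the saddle point above the two separate molecules? How much energy comes out once the ring is closed? And how far does each number differ from one level to the next?

The saddle point and the minima on both sides were optimised at B3LYP-D3(BJ)/def2-SVP, and every other level here is a single point on those structures. The level is B3LYP-D3(BJ)/def2-SVP in the gas phase, the energies are given in electronic energy and a barrier is counted from the separated molecules, unless something else is named. For the climb to the saddle point, the calculation gives an 11.1 kcal/mol barrier at B3LYP-D3(BJ)/def2-SVP in the gas phase, in electronic energy, above the separated molecules. The whole step comes with a reaction energy of -31.1 kcal/mol at B3LYP-D3(BJ)/def2-SVP in the gas phase, in electronic energy, between the separate, relaxed molecules of the two sides.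

Now for the single points, starting with ωB97X-D/def2-SVP. The climb comes out as a 16.1 kcal/mol barrier at ωB97X-D/def2-SVP//B3LYP-D3(BJ)/def2-SVP in the gas phase, in electronic energy, above the separated molecules. For the whole step, this single point has a reaction energy of -38.0 kcal/mol at ωB97X-D/def2-SVP//B3LYP-D3(BJ)/def2-SVP in the gas phase, in electronic energy, between the separate, relaxed molecules of the two sides. Set against B3LYP-D3(BJ)/def2-SVP, ωB97X-D/def2-SVP//B3LYP-D3(BJ)/def2-SVP raises the barrier, counted from the separated molecules, by 5.0 kcal/mol; both barriers are in electronic energy in the gas phase.

The next single point has a different functional and a different basis set. Its climb is a 17.6 kcal/mol barrier at ωB97M-V/def2-TZVP//B3LYP-D3(BJ)/def2-SVP in the gas phase, in electronic energy, above the separated molecules. Its figure for the whole step is a reaction energy of -35.7 kcal/mol at ωB97M-V/def2-TZVP//B3LYP-D3(BJ)/def2-SVP in the gas phase, in electronic energy, between the separate, relaxed molecules of the two sides. Set against B3LYP-D3(BJ)/def2-SVP, ωB97M-V/def2-TZVP//B3LYP-D3(BJ)/def2-SVP raises the barrier, counted from the separated molecules, by 6.5 kcal/mol; both barriers are in electronic energy in the gas phase.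

One more level remains to be read on these structures. Here the climb is a 15.2 kcal/mol barrier at M06-2X/6-31G(d)//B3LYP-D3(BJ)/def2-SVP in the gas phase, in electronic energy, above the separated molecules. The whole step stands at a reaction energy of -35.8 kcal/mol at M06-2X/6-31G(d)//B3LYP-D3(BJ)/def2-SVP in the gas phase, in electronic energy, between the separate, relaxed molecules of the two sides. Set against B3LYP-D3(BJ)/def2-SVP, M06-2X/6-31G(d)//B3LYP-D3(BJ)/def2-SVP raises the barrier, counted from the separated molecules, by 4.1 kcal/mol; both barriers are in electronic energy in the gas phase.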